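Let us put the first structure on the board and look at it before we change anything: `C/[C-]=C(\N)[N+](C)(C)C`, and with the labels we need, `C/[C-:1]=[C:4](\N)[N+:3](C)([CH3:6])[CH3:2]`. At the left there is a carbon, C1, that carries a methyl group and a formal negative charge, and it is double-bonded to C4. C4 has two other substituents, an amino group and the nitrogen N3. N3 is a quaternary nitrogen with a formal positive charge: besides C4 it holds three methyl groups, and two of them have labels, C6 and C2. The two formal charges stand on atoms that are both bonded to C4, and the molecule is neutral.

An atom keeps its label through the whole chain. Among like atoms of a molecule, which one carries a label on is our convention, no finding. From the first structure to the last, by the labels: C6-C1 and C2-C1 are there at the end and were not at the start; C6-N3 and C2-N3 were there at the start and are not at the end.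

That leaves us with questions. Which methyl group changes its place in which step? What molecule stands between the two steps? How high is each barrier, and what does each saddle point look like?

We take the steps one by one. In step 1 C6-C1 forms and C6-N3 breaks. That gives `CC(C)=C(N)N(C)C`, with labels `C[C:1](=[C:4](N)[N:3](C)[CH3:2])[CH3:6]`. We read it against the reactant. C1 now carries two methyl groups, the unlabelled one and C6, and its formal negative charge is gone. N3 has three substituents, namely C4, the methyl group C2 and an unlabelled methyl group, and its formal positive charge is gone too. The double bond between C1 and C4 is drawn on both sides, and the amino group on C4 is untouched. What we have drawn is a neutral alkene with two methyl groups at one carbon and two nitrogen substituents at the other.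

Before we ask for an energy we need the conventions. All energies here are electronic energies, without zero-point or thermal corrections, at B3LYP-D3/TZVP in the gas phase; a barrier counts from the molecule before its step, optimised on its own. The RGD1 data set reports no path followed from any of these saddle points at a DFT level: it tied each to its reaction by a trained classifier; the energies, at B3LYP-D3/TZVP, are the set's; the bond orders and charges, at B3LYP-D3(BJ)/def2-SVP on its geometries, are ours. The data set lists step 1 in the opposite direction: there the side told here as the reactant is listed as the product, and the barrier told here is counted from the data set's own energies of the saddle point and of that side.

How high is the saddle point between these two pictures? The calculation finds a barrier of 32.7 kcal/mol for step 1. And where does the product lie? We get a reaction energy of -69.8 kcal/mol for step 1. For the way back the computed value is a reverse barrier of 102.6 kcal/mol for step 1.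

What does the saddle point itself look like? The optimised structure has lengths of 2.02 Å for C6-N3 and 2.38 Å for C6-C1 at the saddle point of step 1. For the bonding we need one definition: by bond order is meant the Wiberg bond order in the IAO basis, by charge the IAO charge, at B3LYP-D3(BJ)/def2-SVP on the data set's geometries. With that, the methyl carbon shows a C6-N3 bond order of 0.45 at the saddle point of step 1 and a C6-C1 bond order of 0.46.

Now the second step, and we read it off the molecule just drawn. N3 holds the methyl group C2, and C1 is the alkene carbon two bonds away, with C4 between them. In step 2 C2-C1 forms and C2-N3 breaks. The product is `C/N=C(\N)C(C)(C)C`, with labels `C[C:1](/[C:4](N)=[N:3]/C)([CH3:6])[CH3:2]`. In it C1 carries three methyl groups, C6 and C2 among them, and a single bond to C4. C1 has four single bonds in this drawing. Between the two drawings C4-C1 drops to a single bond and N3-C4 rises to a double bond. N3 keeps one methyl group, the unlabelled one, and the amino group on C4 is as drawn in the reactant. At the saddle point the reacting atoms C2, N3, C4 and C1 form a ring of four atoms.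

How high is this one? The computed answer is a barrier of 73.3 kcal/mol for step 2. The product side comes with a reaction energy of -18.9 kcal/mol for step 2. The way back comes with a reverse barrier of 92.2 kcal/mol for step 2.

How far has each of the four bonds come at this saddle point? In lengths, we find lengths of 2.40 Å for C2-C1 and 2.04 Å for C2-N3 at the saddle point of step 2. In bond orders, the methyl carbon has a C2-C1 bond order of 0.42 and a C2-N3 bond order of 0.46. The two bonds of the ring that only change their order show an N3-C4 bond order of 1.51 and a C4-C1 bond order of 1.14.

Both steps are on the board; what does the energy profile look like when we lay them end to end? This chain is our joining of separate entries of the data set: one entry's product is the next entry's reactant, and its energies in the two entries agree within 0.05 kcal/mol. Whether a molecule would take this road is not something that the numbers say. For the molecule in the middle we have the product of step 1 lying 69.8 kcal/mol below the starting molecule. On the barriers: step 2 has the largest barrier, 73.3 kcal/mol, which is also the largest rise to any later saddle point: judged by electronic energy, it is the slowest step of this chain. Set beside the heights: the slowest step of this chain is not its highest point: step 2 has the largest barrier, and the highest point is the saddle point of step 1. For the last structure: this chain ends 88.7 kcal/mol below the starting molecule. For the second step's saddle point: the product of step 1 lies 69.8 kcal/mol below the starting molecule; step 2's barrier is 73.3 kcal/mol; so its saddle point lies 3.5 kcal/mol above the starting molecule. And over all the points we have drawn, no point of this chain lies higher than the saddle point of step 1, 32.7 kcal/mol above the starting molecule.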